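Nothing here is taken on trust, so start with the drawing alone. In the ring partner `O=c1o[cH:1][cH:9][cH:5][c:7]1F`, C7 carries the fluorine and stands next to the carbonyl carbon, while C1 carries a hydrogen and stands next to the ring oxygen. That ring has six atoms, five carbons and one oxygen. In `CS[C:2]#[CH:3]`, C2 carries the methylthio group and C3 carries a hydrogen. The whole step as drawn is `O=c1o[cH:1][cH:9][cH:5][c:7]1F.CS[C:2]#[CH:3]>>CS[C:2]1=[CH:3][C@H:1]2OC(=O)[C@:7]1(F)[CH:5]=[CH:9]2`. As drawn, from left to right, this step is a Diels-Alder reaction of a 2-pyrone with an alkyne.

Read across the arrow, the drawing joins the fluorine-bearing C7 to the sulfur-bearing C2, and C1 to C3. C7-C2 and C1-C3 are the new bonds. Both ends of C2-C3 stay joined, and that bond goes from triple to double. C5-C9 rises to a double bond, and C7-C5 and C9-C1 each drop to a single bond. The ring oxygen and the carbonyl group stay on as a bridge between C1 and C7 in `CSC1=C[C@@H]2C=C[C@@]1(F)C(=O)O2`. The drawing leaves open where the transition state lies and in what sequence the two new bonds change.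

What follows is electronic energy at B3LYP-D3(BJ)/def2-SVP in the gas phase wherever nothing else is named, with each barrier counted from the complex of the two partners. Bond orders are Wiberg bond orders in the IAO basis.

Where, then, does the transition state lie? The transition state lies at 34% of the stretch of the path in which the bonds change. Take C7 with C2 and C1 with C3 at that point: 34% into the stretch of the path in which the bonds change, the electronic energy at B3LYP-D3(BJ)/def2-SVP in the gas phase stands at 23.2 kcal/mol above the complex of the two partners; C7-C2 is 2.53 Å long (bond order 0.20), C1-C3 is 2.05 Å long (0.44). How high is that saddle point? It comes out with a barrier in electronic energy above the complex of the two partners at B3LYP-D3(BJ)/def2-SVP in the gas phase that comes to 23.2 kcal/mol. Beside it stands a barrier in electronic energy above the complex of the two partners at ωB97M-V/def2-TZVP//B3LYP-D3(BJ)/def2-SVP in the gas phase that comes to 27.2 kcal/mol. How far have the two forming bonds come by then? The two forming bonds have made 32% of their change in bond order at the transition state, on average: by that measure (under 40% early, over 60% late) it is early; where it lies on the way, in per cent of the stretch, is another measure.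

And the sequence: do C7-C2 and C1-C3 change together, or one after the other? Along the path C7-C2 lags behind C1-C3. At what place on the stretch does each bond reach the midpoint of its change? C1-C3 is half changed at 37% of the stretch of the path in which the bonds change. C7-C2 is half changed at 61% of that stretch. The path has a single stage.

Look again at C7 and C2, and at C1 and C3: 97% into the stretch of the path in which the bonds change, the electronic energy at B3LYP-D3(BJ)/def2-SVP in the gas phase stands at 21.1 kcal/mol below the complex of the two partners; C7-C2 is 1.70 Å long (bond order 0.85), C1-C3 is 1.54 Å long (0.97). At 97% of that stretch the path is not yet at its end: the energy there lies 9.1 kcal/mol above the minimum at the product end of the path. The calculation gives a reaction energy in electronic energy between the minima at the two ends of the path at B3LYP-D3(BJ)/def2-SVP in the gas phase that comes to -30.2 kcal/mol.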